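On seeing the two structures, the forecaster thought of a ring closure in which both new bonds are made in the same step. To name the pieces: partner A is `CC(=O)[CH:7]=[N+:6]=[N-:5]`, which bears N5, N6 and C7, and partner B is `[CH2:4]=[C:1](C)SC`, which bears C1 and C4. As drawn, C7 carries the acetyl group and sits at one end of the three-atom chain C7, N6, N5. In the alkene, C1 carries a methyl group and the methylthio group, while C4 is a plain methylene end. C7-C1 forms and N5-C4 forms, and the product `CS[C@]1(C)CN=N[C@@H]1C(C)=O` is a five-membered ring.

The forecaster reasoned that the acetyl group would make the three-atom chain hungry for electrons, with the terminal nitrogen expected to be the receiving site. It reasoned that the sulfur group would push electrons into the alkene, so that the methylene end should be its most reactive carbon. The bond between the nitrogen and the methylene end was therefore expected to be the closer contact at the top of the climb. The forecaster argued that the two substituted carbons would find it costlier to approach each other, so their contact should stay the longer one. On the barrier, the forecaster judged the two partners to be a good electronic pairing. It thought that conjugation of the acetyl group would add something to the cost and that the sulfur group would take something away. With both contacts pictured as still long, the forecaster concluded that the transition state should come early on the path.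

Now to the optimised saddle point, where the reacting atoms form a ring of five atoms and the carbonyl of the acetyl group is s-cis to the reacting C7-N6 double bond. It is a proper saddle point with a single imaginary frequency of 476i cm-1, and along the path the bonds change in one stage. The carbon-carbon contact comes out with C7-C1 at 2.30 Å at the transition state, against C7-C1 at 1.55 Å at the product end of the path. The blind forecast of 2.55 Å for C7-C1 at the transition state was 0.25 Å too long. For the other contact the optimised structure has N5-C4 at 2.05 Å, on its way to N5-C4 at 1.48 Å at the product end of the path. On this nitrogen-carbon distance, the blind forecast of 2.25 Å for N5-C4 at the transition state was 0.20 Å too long.

How high is the climb? A word on conventions is needed here: the level is ωB97X-D/def2-TZVP//B3LYP-D3(BJ)/def2-SVP in the gas phase and the energies are given in electronic energy, unless something else is named; a barrier is counted from the complex of the two partners. The answer depends on the method used for the energy, and two of the others give a barrier of 28.4 kcal/mol in electronic energy above the complex of the two partners at B3LYP-D3(BJ)/def2-SVP in the gas phase and a barrier of 33.6 kcal/mol in electronic energy above the complex of the two partners at M06-2X/def2-TZVP//B3LYP-D3(BJ)/def2-SVP in the gas phase. The reference method yields a barrier of 33.9 kcal/mol in electronic energy above the complex of the two partners at ωB97X-D/def2-TZVP//B3LYP-D3(BJ)/def2-SVP in the gas phase. The blind forecast of 13.5 kcal/mol for the barrier in electronic energy above the complex of the two partners at ωB97X-D/def2-TZVP//B3LYP-D3(BJ)/def2-SVP in the gas phase was 20.4 kcal/mol too low. The ring closure itself comes with a reaction energy of -14.8 kcal/mol in electronic energy between the minima at the two ends of the path at ωB97X-D/def2-TZVP//B3LYP-D3(BJ)/def2-SVP in the gas phase.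

What remains is how far the bonding has come at the top. For what follows, bond orders are Wiberg bond orders in the IAO basis and charges are IAO charges, at B3LYP-D3(BJ)/def2-SVP. The two new contacts show a C7-C1 bond order of 0.34 at the transition state and an N5-C4 bond order of 0.45. The alkene bond has a C1-C4 bond order of 1.44, and the chain shows a C7-N6 bond order of 1.19 and an N6-N5 bond order of 2.25. Counted as progress, on average the two forming bonds stand at 40% of their change in bond order. As for the shift of electrons between the two molecules, partner A has taken up 0.04 e of charge at the transition state. Regarding the place of the saddle point on the path, the blind forecast that the transition state would be early does not hold: this is a central transition state.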